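A: Read the bonds off the drawing: `c1(ccc(c(O)c1)/N=C/c1ccc(cc1)/C=N/c1c(OC[CH:2]=[CH2:4])[c:9]c(cc1)C(OC)=O)C(=O)OC>>c1c(/C=N/c2c(cc(C(=O)OC)cc2)O)ccc(/C=N/c2ccc(C(OC)=O)[c:9]3[C@H:2](COc23)[CH2:4])c1`. C2-C9 forms and C4-C2 becomes single; the drawing shows no bond that breaks outright.

B: What kind of step is that?

A: The drawing shows an attack of an aryl radical on an allyl group that closes a five-membered ring.

B: What sits on the reacting atoms?

A: C9 is the ring carbon that carries the unpaired electron. One of its ring neighbours bears the ester group, and the other bears the ether oxygen. C2 carries one hydrogen, the methylene next to that oxygen, and C4, a terminal methylene.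

B: And the product?

A: The new ring holds five atoms: two carbons of the benzene ring, the oxygen, the methylene and a methine carbon. Outside that ring, C4 is a methylene carbon with the unpaired electron.

B: At the transition state, how far apart are C2 and C9, and has C4-C2 stretched?

A: The optimised structure has C2-C9 measuring 2.32 Å in the transition state and C4-C2 at 1.34 Å at the transition state.

B: And on either side of it?

A: The computation shows a C4-C2 length of 1.32 Å at the path's reactant end and C4-C2 at 1.48 Å at the product end of the path. The ring bond comes to C2-C9 at 1.53 Å at the product end of the path.

B: How high is the step, then?

A: For the energies, barriers start from the path's first minimum, in gas-phase electronic energy. Energies and structures rest on the neural network potential OrbMol v2. The closure has a 2.5 kcal/mol barrier. The barrier is that of one initial conformer.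

B: And where does it come out?

A: The step carries a -33.2 kcal/mol reaction energy from one end of the path to the other. The potential approximates ωB97M-V in def2-TZVPD.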